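`[CH:6]#[N+:2][O-:7].O=C(c1ccco1)[CH:4]=[CH2:9]`

Two bonds have to be made: C6-C9 forms and O7-C4 forms. None has to be broken outright. The partners are `[CH:6]#[N+:2][O-:7]`, whose carbon C6 and oxygen O7 flank the nitrogen N2, and `O=C(c1ccco1)[CH:4]=[CH2:9]`, an alkene C9-C4 that carries a furyl ketone on C4. The product is `O=C(c1ccco1)[C@H:4]1[O:7][N:2]=[CH:6][CH2:9]1`. As drawn, C6-N2 drops to a double bond and C9-C4 drops to a single bond. At the saddle point the reacting atoms form a ring of five atoms, and the ketone's carbonyl group is s-cis to the reacting C9-C4 double bond. The geometries, the saddle point's and those of the minima on both sides, were optimised at B3LYP-D3(BJ)/def2-SVP in the gas phase; every other level is a single point on them.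

What has to be known before a barrier can be quoted? The convention comes before any number: energies are given in electronic energy at B3LYP-D3(BJ)/def2-SVP in the gas phase, unless something else is named, and a barrier is counted from the separated molecules.

How much does the height of this saddle point depend on the level named beside it? Which way does each change of level act, and by how much? Four changes can be asked about, one at a time.

What does leaving the dispersion term out of the name do? The answer is that in electronic energy in the gas phase, the change from B3LYP-D3(BJ)/def2-SVP to B3LYP/def2-SVP//B3LYP-D3(BJ)/def2-SVP raises the barrier, counted from the separated molecules, by 5.2 kcal/mol. Next, the term is kept and the basis set is exchanged: in electronic energy in the gas phase, the change from B3LYP-D3(BJ)/def2-SVP to B3LYP-D3(BJ)/6-31G(d)//B3LYP-D3(BJ)/def2-SVP lowers the barrier, counted from the separated molecules, by 1.5 kcal/mol. Then comes a level with another functional and another basis set, and here in electronic energy in the gas phase, the change from B3LYP-D3(BJ)/def2-SVP to ωB97X-D/6-311+G(d,p)//B3LYP-D3(BJ)/def2-SVP raises the barrier, counted from the separated molecules, by 4.9 kcal/mol. For the remaining level, in electronic energy in the gas phase, the change from B3LYP-D3(BJ)/def2-SVP to ωB97X-D/def2-TZVP//B3LYP-D3(BJ)/def2-SVP raises the barrier, counted from the separated molecules, by 6.1 kcal/mol.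

A shift says nothing until the heights themselves are on view. How high, then, is this saddle point at each of the five levels? In the same order, on the geometries optimised at B3LYP-D3(BJ)/def2-SVP, the saddle point's and those of the minima on both sides, the barrier in electronic energy above the separated molecules in the gas phase comes to 5.7 kcal/mol at B3LYP-D3(BJ)/def2-SVP, 11.0 kcal/mol at B3LYP/def2-SVP, 4.2 kcal/mol at B3LYP-D3(BJ)/6-31G(d), 10.7 kcal/mol at ωB97X-D/6-311+G(d,p) and 11.8 kcal/mol at ωB97X-D/def2-TZVP.

One question is left: what does the ring closure return at the geometry's own level and at the level named after it? The computed answer starts with a reaction energy of -40.8 kcal/mol in electronic energy between the separate, relaxed molecules of the two sides at B3LYP-D3(BJ)/def2-SVP in the gas phase. Beside it stands a reaction energy of -36.3 kcal/mol in electronic energy between the separate, relaxed molecules of the two sides at B3LYP/def2-SVP//B3LYP-D3(BJ)/def2-SVP in the gas phase. With the exchanged basis set the calculation finds a reaction energy of -45.8 kcal/mol in electronic energy between the separate, relaxed molecules of the two sides at B3LYP-D3(BJ)/6-31G(d)//B3LYP-D3(BJ)/def2-SVP in the gas phase. The fourth level has a reaction energy of -44.6 kcal/mol in electronic energy between the separate, relaxed molecules of the two sides at ωB97X-D/6-311+G(d,p)//B3LYP-D3(BJ)/def2-SVP in the gas phase. The fifth level closes the series with a reaction energy of -43.4 kcal/mol in electronic energy between the separate, relaxed molecules of the two sides at ωB97X-D/def2-TZVP//B3LYP-D3(BJ)/def2-SVP in the gas phase.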